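I start with what is drawn. The reactant is `c1cc([C@@H:5]([CH:6]=[CH2:7])[O:1][C:4]#[N:3])ccn1`. C5 carries three things: a pyridyl ring attached through the carbon opposite the ring nitrogen, a vinyl group made of C6 and C7, and the oxygen O1 of a cyanate group. O1 is bonded to C4, and C4 is triply bonded to N3. The product is `c1cc(/[CH:5]=[CH:6]\[CH2:7][N:3]=[C:4]=[O:1])ccn1`. Now N3 sits on C7, and the heteroatom chain is an isocyanate.

I go through the bonds. N3-C7 forms. O1-C5 breaks. C5-C6 rises to a double bond. C6-C7 drops to a single bond. O1-C4 rises to a double bond. C4-N3 drops from a triple to a double bond. The atoms O1, C4, N3, C7, C6 and C5 are the reacting atoms, and at the transition state they form a ring of six atoms. One saddle point, then. How high does it lie? And which number do I mean when I say barrier?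

I fix a convention before any number: energies are given in electronic energy at ωB97M-V/def2-TZVP//B3LYP-D3(BJ)/def2-SVP in the gas phase, unless something else is named, and a barrier is counted from the reactant at its lowest located minimum. In that convention the calculation gives an 18.9 kcal/mol barrier in electronic energy above the reactant at its lowest located minimum at ωB97M-V/def2-TZVP//B3LYP-D3(BJ)/def2-SVP in the gas phase.

Next I change the kind of energy, one step at a time. With vibrations at rest included, I get an 18.1 kcal/mol barrier in electronic energy with zero-point energy above the reactant at its lowest located minimum at ωB97M-V/def2-TZVP//B3LYP-D3(BJ)/def2-SVP in the gas phase. Then comes a 17.7 kcal/mol barrier in enthalpy above the reactant at its lowest located minimum at ωB97M-V/def2-TZVP//B3LYP-D3(BJ)/def2-SVP in the gas phase. The enthalpy of activation is the difference in enthalpy between the transition state and the reactant, that is, the electronic energy difference with zero-point and thermal corrections added. For that step, going from electronic energy to enthalpy at B3LYP-D3(BJ)/def2-SVP in the gas phase lowers the barrier, counted from the reactant at its lowest located minimum, by 1.2 kcal/mol. The next kind yields a 19.6 kcal/mol barrier in free energy (harmonic, 1 atm) above the reactant at its lowest located minimum at ωB97M-V/def2-TZVP//B3LYP-D3(BJ)/def2-SVP in the gas phase. What does the handling of the low modes do? The answer is a 19.0 kcal/mol barrier in free energy (low modes after Grimme, 1 atm) above the reactant at its lowest located minimum at ωB97M-V/def2-TZVP//B3LYP-D3(BJ)/def2-SVP in the gas phase. And the standard state? One molecule goes to one molecule, and the computed value is a 19.6 kcal/mol barrier in free energy (harmonic, 1 M) above the reactant at its lowest located minimum at ωB97M-V/def2-TZVP//B3LYP-D3(BJ)/def2-SVP in the gas phase.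

Now I hold the geometries and change the level. Side by side, with the saddle point and the minima on both sides kept as optimised at B3LYP-D3(BJ)/def2-SVP, the barrier in electronic energy above the reactant at its lowest located minimum in the gas phase comes to 13.0 kcal/mol at B3LYP-D3(BJ)/def2-SVP, 20.9 kcal/mol at M06-2X/def2-TZVP, 20.3 kcal/mol at ωB97X-D/def2-SVP and 18.9 kcal/mol at ωB97M-V/def2-TZVP. Against the geometry's own level, going from B3LYP-D3(BJ)/def2-SVP to M06-2X/def2-TZVP//B3LYP-D3(BJ)/def2-SVP, in electronic energy in the gas phase, raises the barrier, counted from the reactant at its lowest located minimum, by 7.8 kcal/mol. Likewise, going from B3LYP-D3(BJ)/def2-SVP to ωB97X-D/def2-SVP//B3LYP-D3(BJ)/def2-SVP, in electronic energy in the gas phase, raises the barrier, counted from the reactant at its lowest located minimum, by 7.2 kcal/mol.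

The medium comes at the end. For toluene, going from the gas phase to a conductor-like polarizable continuum model of toluene at B3LYP-D3(BJ)/def2-SVP, in electronic energy, moves the barrier, counted from the reactant at its lowest located minimum, by 0.6 kcal/mol, which counts as about the same, while going from the gas phase to the SMD (solvation model based on density) continuum model of toluene at B3LYP-D3(BJ)/def2-SVP, in electronic energy, lowers the barrier, counted from the reactant at its lowest located minimum, by 1.3 kcal/mol. For acetonitrile, going from the gas phase to a conductor-like polarizable continuum model of acetonitrile at B3LYP-D3(BJ)/def2-SVP, in electronic energy, lowers the barrier, counted from the reactant at its lowest located minimum, by 1.3 kcal/mol, and going from the gas phase to the SMD (solvation model based on density) continuum model of acetonitrile at B3LYP-D3(BJ)/def2-SVP, in electronic energy, lowers the barrier, counted from the reactant at its lowest located minimum, by 2.1 kcal/mol.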